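`CC(C)O/[CH:1]=[CH:5]\[CH2:2][O:3][C:8]#[N:9]>>CC(C)O[C@@H:1]([CH:5]=[CH2:2])[N:9]=[C:8]=[O:3]`

`N#Cc1cccc(/[CH:1]=[CH:5]\[CH2:2][O:3][C:8]#[N:9])c1>>N#Cc1cccc([C@H:1]([N:9]=[C:8]=[O:3])[CH:5]=[CH2:2])c1`

Read from left to right, both reactions drawn here are of one class: each is a [3,3]-sigmatropic rearrangement of an allylic cyanate or thiocyanate to an isocyanate or isothiocyanate.

The isopropoxy member and the 3-cyanophenyl member share one working part: a three-carbon allyl chain C1, C5, C2 with a double bond between C1 and C5, and on C2 a cyanate group, in which O3 is joined to C8 and C8 carries N9 by a triple bond. In both reactions a new bond N9-C1 forms and O3-C2 breaks. The other bonds of the chain rearrange in the same step: C5-C1 drops to a single bond, C2-C5 rises to a double bond and C8-O3 rises to a double bond, while N9-C8 is a double bond in the product where the reactant has a triple bond. At the transition state the reacting atoms form a ring of six atoms: C1, C5, C2, O3, C8 and N9.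

The one group that is changed sits on C1, the atom that gains the bond to N9. In the isopropoxy member, C1 carries the oxygen of an isopropoxy group. In the 3-cyanophenyl member, C1 carries a carbon of a benzene ring, and the cyano group stands further off, at the third ring position counted from that carbon. Nothing else differs between the two molecules.

Each product is an isocyanate. N9, C8 and O3 make up the isocyanate group on C1, C5 and C2 form a vinyl group on the same carbon, and C1 is a stereocentre in both products as drawn.

The two barriers have the same kind of zero: the reactant at its lowest located minimum; which barrier is the lower is said only for gaps over 1.0 kcal/mol; all barriers here are electronic energies in the gas phase; no structure is optimised anew for either level: the geometries are those of B3LYP-D3(BJ)/def2-SVP. At B3LYP-D3(BJ)/def2-SVP, the isopropoxy member has a barrier of 9.3 kcal/mol and the 3-cyanophenyl member one of 14.9 kcal/mol; the isopropoxy member's is the lower by 5.6 kcal/mol. The barriers at ωB97M-V/def2-TZVP are 13.1 kcal/mol for the isopropoxy member and 19.6 kcal/mol for the 3-cyanophenyl member: the isopropoxy member has the lower barrier, by 6.5 kcal/mol. The isopropoxy member's barrier moves by +3.8 kcal/mol from B3LYP-D3(BJ)/def2-SVP to ωB97M-V/def2-TZVP, the 3-cyanophenyl member's by +4.7 kcal/mol: the gap (the 3-cyanophenyl member's barrier less the isopropoxy member's) goes from +5.6 kcal/mol to +6.5 kcal/mol and so moves by 0.9 kcal/mol. Taking the counted pairs of the class together, 209 pairs of 152 reactions, by size, the median move is 5.1 kcal/mol for a barrier and 0.7 kcal/mol for a gap, and eight gaps of ten move by 1.5 kcal/mol or less; among the 143 pairs with a called gap at B3LYP-D3(BJ)/def2-SVP the order is the same at ωB97M-V/def2-TZVP for 128, the other way round for none and too close to call for 15; this pair is one of those counted. Should a further pair of this class come up, the estimate of the gap at ωB97M-V/def2-TZVP is the gap at B3LYP-D3(BJ)/def2-SVP, to within 1.5 kcal/mol in eight cases of ten; a barrier by itself moves by 5.1 kcal/mol in the median, at least twice as far as a gap (0.7 kcal/mol); what is counted is what the change of level does to a pair's gap, not the error of either level. Worked on this pair: a move of 0.9 kcal/mol, within the allowance of 1.5 kcal/mol; the pair's order holds: the isopropoxy member has the lower barrier at B3LYP-D3(BJ)/def2-SVP and at ωB97M-V/def2-TZVP.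

How often such an estimate holds was counted on some computed cases of the class; for further cases it may hold less often.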